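`C=[N:4][C:7](=C)C.C/[N:5]=[CH:6]/N`

Start with the ring of four atoms at the saddle point, N4, C6, N5 and C7, the ring in which the bonds change, and read it from the reaction as drawn: `C=[N:4][C:7](=C)C.C/[N:5]=[CH:6]/N>>C=[N:4][C@@H:6](N)[N:5](C)[C:7](=C)C`. This step is classed by the bonds that change in it: two carbon-nitrogen bonds form, a carbon-nitrogen bond breaks and a carbon-nitrogen double bond becomes a single bond; the other members are steps that start from two molecules, taken from a public data set and computed anew, that share this pattern. Of a structure only the changing bonds, and which of them have an atom in common, decide on membership; 10 non-hydrogen atoms is the largest member's size.

What are you looking at on the left? One molecule is an open chain of five heavy atoms. A methylene end is double-bonded to N4, and N4 is singly bonded to C7. C7 carries a second methylene end through a carbon-carbon double bond, and a methyl group as well. The other molecule is an amidine with four heavy atoms. C6 bears one hydrogen and an amino group, and its double bond runs to N5, which carries a methyl group. The methyl and amino groups are drawn trans across that double bond. Both molecules are neutral, and the drawing shows no formal charge on any atom.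

Which bonds change? C7-N4 breaks, and N5-C7 forms. C6-N4 forms, and C6-N5 drops to a single bond.

And what is new in the product? C6 is now a stereocentre, bearing hydrogen, the amino group, N4 and N5. N5 bears three carbons: C6, C7 and its methyl carbon. N4 links C6 to its methylene end, and C7 hangs on N5 with its methylene end and its methyl group.

The two barriers are taken from the separated molecules; one level serves throughout, B3LYP-D3(BJ)/def2-SVP, for geometries and harmonic frequencies too; free energies are for ideal gases at 1 atm each, 298.15 K; in this class two molecules meet at the saddle point. Three terms lead from the electronic barrier to the free energy of activation: zero-point energy, thermal enthalpy, and minus the temperature times the entropy, each as a change. This step's barrier: 56.3 kcal/mol in electronic energy, 70.2 kcal/mol in free energy; the correction is +13.9 kcal/mol. At the saddle point the two partners travel and tumble as one body; the free motion that is lost shows in the entropy term, +14.1 kcal/mol by itself. 102 of this class's steps give a median correction of +13.9 kcal/mol; their middle four fifths span +12.0 kcal/mol to +15.1 kcal/mol; the step told here lies inside that range. With only the electronic barrier of a further step in hand: add 13.9 kcal/mol, keep 1.9 kcal/mol as margin; at least four of five counted steps lay inside. Applied here the rule yields 70.2 kcal/mol, the calculation 70.2 kcal/mol; that leaves 0.0 kcal/mol, which is inside the margin.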